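`CC(C)[C:5]1=[C:4](Cl)[CH2:1][N:9]=[N:3][CH2:8]1`

The bonds that have to be broken are C1-N9 and C8-N3, in the reaction as drawn: `CC(C)[C:5]1=[C:4](Cl)[CH2:1][N:9]=[N:3][CH2:8]1>>CC(C)[C:5]([C:4](Cl)=[CH2:1])=[CH2:8].[N:9]#[N:3]`. The step drawn here, read from left to right, is a retro-Diels-Alder loss of dinitrogen from a 3,6-dihydropyridazine to a diene. The reactant, `CC(C)[C:5]1=[C:4](Cl)[CH2:1][N:9]=[N:3][CH2:8]1`, is a six-membered ring of four carbon atoms and two nitrogen atoms. Its ring runs from C5 through C4, C1, N9 and N3 to C8, with C8 bonded back to C5. One double bond joins C4 and C5, and another joins N3 and N9. C1 and C8 are methylene carbons, C1 bonded to N9 and C8 bonded to N3. C4 bears the chlorine atom and C5 bears the isopropyl group. The product side has two molecules: the diene `[CH2:1]=[C:4](Cl)[C:5](=[CH2:8])C(C)C`, an open chain of C1, C4, C5 and C8, and dinitrogen `[N:9]#[N:3]`, made up of N3 and N9. No bond forms between atoms that were unbonded in the reactant. In the diene, C1-C4 rises to a double bond, C5-C8 rises to a double bond, and C4-C5 drops to a single bond. N3-N9, a double bond in the ring, is the triple bond of dinitrogen. The comparison is of electronic energies in the gas phase; one set of geometries, optimised at B3LYP-D3(BJ)/def2-SVP, serves both levels; by reaction energy is meant the difference between the separate, relaxed molecules of the two sides. This step's reaction energy reads -28.3 kcal/mol at B3LYP-D3(BJ)/def2-SVP and -34.4 kcal/mol at ωB97M-V/def2-TZVP: the reaction energy shifts by -6.1 kcal/mol. Over 345 counted steps of this class, the shift has its median at -5.0 kcal/mol; -6.5 kcal/mol to -3.4 kcal/mol holds eight of ten; this step, one of those counted, lies inside that span. For a further step in this class, take 5.0 kcal/mol off the value at B3LYP-D3(BJ)/def2-SVP, and the result estimates its reaction energy at ωB97M-V/def2-TZVP; the margin is 1.6 kcal/mol, that span's farthest reach from its median; that margin is on the change of level alone. For this step the rule yields -28.3 kcal/mol less 5.0 kcal/mol, that is -33.3 kcal/mol; the calculation at ωB97M-V/def2-TZVP has -34.4 kcal/mol; the difference, 1.1 kcal/mol, is inside the margin.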